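I start with the drawing. The reactant is `CC(C)(N)[c:2]1o[n:6][c:3](C)[cH:8]1`. It has a five-membered ring holding one oxygen and one nitrogen side by side. C2 is bonded to the ring oxygen and to C8. It also carries the side chain, a carbon with two methyl groups and an amino group. C3 bears a methyl group and is bonded to N6 and C8. C8 has one hydrogen and links C2 to C3. N6 stands between the ring oxygen and C3.

Now the product, `CC(C)(N)[C:2]12O[N:6]1[C:3](C)=[CH:8]2`. I go through it atom by atom. C2 keeps the oxygen, C8 and the side chain. It has one partner it did not have, N6. The bond C2-N6 forms. It runs across the old ring. C2, the oxygen and N6 now make a three-membered ring. C2, N6, C3 and C8 make a four-membered ring. The two small rings share the new bond. I count one bond that forms. I find no bond that breaks.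

The double bonds are drawn in other places too. C2-C8 drops to a single bond. C3-C8 rises to a double bond. C3-N6 drops to a single bond.

That leaves my questions. How high is the climb? Where on the path does the transition state lie? How long is C2-N6 near the start of the stretch, and how long is it toward the product end? Does the path run in one go?

I need conventions. For what I read off the bonds, the bond orders are of Wiberg's kind, in the IAO basis and the charges are IAO charges. For the energies, unless something else is named, an energy here is an electronic energy at B3LYP-D3(BJ)/def2-SVP in the gas phase, and a barrier is counted from the minimum at the reactant end of the path.

I begin at the reactant end. The thing to look at is the gap between C2 and N6, two atoms held apart by the oxygen between them. In the calculation, at 7% of the stretch of the path in which the bonds change the electronic energy at B3LYP-D3(BJ)/def2-SVP in the gas phase is 94.0 kcal/mol above the minimum at the reactant end of the path, with C2-N6 at 1.97 Å (bond order 0.24).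

Next I ask where the top is. The computed path answers that the transition state lies at 23% of the stretch of the path in which the bonds change. There the reacting atoms C2 and N6 form a ring of three atoms with the bridging oxygen. On the question of position, judged by how far the bond changes have come, the transition state is early.

Now the height itself. The saddle point stands for a 95.5 kcal/mol barrier in electronic energy above the minimum at the reactant end of the path at B3LYP-D3(BJ)/def2-SVP in the gas phase. On the same geometry a second treatment yields a 91.8 kcal/mol barrier in electronic energy above the minimum at the reactant end of the path at ωB97M-V/def2-TZVP//B3LYP-D3(BJ)/def2-SVP in the gas phase.

Is there a rest on the way? As for the course of the profile, the path has a single stage.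

I want a marker for the new bond. By its bond order, C2-N6 reaches half of its change at 37% of the stretch of the path in which the bonds change.

I move on toward the product end. The same two atoms are what I watch, and the energy with them. On that side of the path, at 70% of the stretch of the path in which the bonds change the electronic energy at B3LYP-D3(BJ)/def2-SVP in the gas phase is 86.5 kcal/mol above the minimum at the reactant end of the path, with C2-N6 at 1.67 Å (bond order 0.78).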